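Here is the step, `C[C:9](=[O:5])[N:7](C)[Si:1](C)(C)c1ccoc1>>C/[C:9]([O:5][Si:1](C)(C)c1ccoc1)=[N:7]\C`: which bonds have to be made, and which broken?

Si1-O5 has to form and Si1-N7 has to break. As drawn, from left to right, this step is a 1,3-shift of a silyl group from nitrogen to oxygen. Let us read each side in turn. On the left stands an amide. C9 carries a methyl group, a double bond to O5 and a single bond to N7, and O5 has C9 as its one partner. N7 carries a methyl group of its own and also Si1. The silicon has four neighbours: N7, two methyl groups and a carbon of a furan ring. The furan is a five-membered ring with one oxygen atom, and the carbon bound to silicon is one that has no bond to that oxygen. On the right stands a silyl imidate. O5 now has two neighbours, C9 and Si1, and N7 has two as well, C9 and its methyl group. Both sides are neutral, with no formal charge on any atom. In the same step, N7-C9 rises to a double bond and C9-O5 drops to a single bond.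

Reaction energies are differences between the reactant and the product, each at its lowest located minimum; the geometries come from B3LYP-D3(BJ)/def2-SVP and stay the same at both levels; all energies are electronic energies in the gas phase. For this step the calculation gives a reaction energy of 2.7 kcal/mol at B3LYP/def2-SVP and of 4.6 kcal/mol at B3LYP-D3(BJ)/def2-SVP, a shift of +1.9 kcal/mol. In this class, with 198 steps counted, the median shift is +1.9 kcal/mol and eight of ten fall between +1.0 kcal/mol and +3.6 kcal/mol; this step is among those counted and lies inside that span. For a further step of this class, add 1.9 kcal/mol to the value at B3LYP/def2-SVP, and the result estimates that step's reaction energy at B3LYP-D3(BJ)/def2-SVP, give or take 1.7 kcal/mol, as far as that span reaches from the median; it is the shift's spread that the margin measures: how near either level comes to the true value is another matter. Worked on this step, 2.7 kcal/mol plus 1.9 kcal/mol makes 4.6 kcal/mol: the value at B3LYP-D3(BJ)/def2-SVP, to the tenth.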